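`C/[N:1]=[N+:3](\C)[N-:8]C(=O)C(F)(F)F.C1C[CH:7]=[CH:5]O1>>C[N:1]1[N:3](C)[N:8](C(=O)C(F)(F)F)[C@H:7]2CCO[C@@H:5]12`

`COC(=O)[N-:8]/[N+:3](C)=[N:1]/C.C1C[CH:7]=[CH:5]O1>>COC(=O)[N:8]1[N:3](C)[N:1](C)[C@@H:5]2OCC[C@H:7]12`

Each of the two reactions drawn here, read from left to right, is a 1,3-dipolar cycloaddition of an azimine to an alkene.

The trifluoroacetyl member and the methoxycarbonyl member differ at a single position, the group on N8. In the trifluoroacetyl member, that group is a carbonyl carrying a trifluoromethyl group; in the methoxycarbonyl member, it is a carbonyl carrying a methoxy group. The carbonyl carbon of either group is bonded directly to N8, one of the two ends of the dipole and an atom that gains a bond in the reaction. The rest of the drawing is common to the two members. The azimine is an open chain of three nitrogens, with N3 in the middle. N1 carries a methyl group and is doubly bonded to N3; N3 carries a second methyl group and the formal positive charge; N8 carries the formal negative charge. The alkene is a five-membered ring of four carbons and one oxygen, with a double bond between C5 and C7; C5 is bonded to the ring oxygen, and C7 to a ring methylene. Two bonds form: N1-C5 and N8-C7. No bond is drawn as breaking. N1-N3 drops to a single bond, and C5-C7 drops to a single bond. Each product is a neutral bicycle: a new five-membered ring of N1, N3, N8, C7 and C5 shares C5-C7 with the oxygen ring, and each nitrogen keeps its substituent.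

The kind of energy and the medium stay the same throughout: electronic energy, in the gas phase; two barriers that lie 1.0 kcal/mol or less apart count as too close to call; the two barriers have the same kind of zero: the separated molecules; the geometries come from B3LYP-D3(BJ)/def2-SVP for both levels.

At B3LYP-D3(BJ)/def2-SVP, the trifluoroacetyl member has a barrier of 2.2 kcal/mol and the methoxycarbonyl member one of 2.5 kcal/mol; at 0.3 kcal/mol apart the two are too close to call.

The trifluoroacetyl member's barrier stands at 11.7 kcal/mol and the methoxycarbonyl member's at 10.6 kcal/mol at ωB97M-V/def2-TZVP; between the two lies a gap of 1.1 kcal/mol, the methoxycarbonyl member being the lower.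

Between B3LYP-D3(BJ)/def2-SVP and ωB97M-V/def2-TZVP the two barriers move by +9.5 kcal/mol (the trifluoroacetyl member) and +8.1 kcal/mol (the methoxycarbonyl member); the gap between the two, counted as the methoxycarbonyl member's barrier less the trifluoroacetyl member's, changes from +0.3 kcal/mol to -1.1 kcal/mol, by 1.4 kcal/mol.

Among 192 counted pairs that 165 reactions of the class form, the median size of a barrier's move is 7.7 kcal/mol, that of a gap's move 0.8 kcal/mol; 1.4 kcal/mol or less is the move of eight gaps in ten; taken over the 120 pairs whose gap is called at B3LYP-D3(BJ)/def2-SVP: the same order at ωB97M-V/def2-TZVP in 94, the other order in none, too close to call in 26; the class's count takes in this pair too.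

As for a further pair of this class, carry the gap over from B3LYP-D3(BJ)/def2-SVP to ωB97M-V/def2-TZVP unchanged and allow 1.4 kcal/mol, which covers eight cases of ten; against a gap's 0.8 kcal/mol, a barrier's own median move is 7.7 kcal/mol: twice as much or more; these numbers are on the change of level alone, not on how true either level is.

This pair's gap moves by 1.4 kcal/mol, within the allowance of 1.4 kcal/mol; and an order that cannot be called at B3LYP-D3(BJ)/def2-SVP is called at ωB97M-V/def2-TZVP: the lower barrier is the methoxycarbonyl member's.

How often such an estimate holds was counted on some computed cases of the class; for further cases it may hold less often.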